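Three bonds are drawn as changing in `FC(F)(F)[C:2]#[CH:9].N#CCO[BH:4]OCC#N>>N#CCO[B:4](OCC#N)[C:2](C(F)(F)F)=[CH2:9]`: C2-B4 forms, C9-H4 forms and B4-H4 breaks. The step drawn here, read from left to right, is a hydroboration of an alkyne by a free monomeric borane, boron and hydrogen adding to one side over four centres. Read from the structures, C2 carries the trifluoromethyl group, C9 carries a hydrogen of its own, and the triple bond between these two carbons is drawn as a double bond in the product. B4 carries H4 and two oxygen atoms, each oxygen bearing a cyanomethyl group. In the product B4 stands on C2, and C9 holds the former H4 beside its original hydrogen.

One saddle point lies between the two ends of this step. How high is it? Does it have one height, or several? How far does the number move when the method changes on unchanged geometries, and how far when a continuum solvent enters?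

Any answer needs a stated convention. The setting, unless another is named: electronic energy, ωB97M-V/def2-TZVP//B3LYP-D3(BJ)/def2-SVP, the gas phase, with a barrier measured from the complex of the two partners. The step then has a barrier of 37.2 kcal/mol at ωB97M-V/def2-TZVP//B3LYP-D3(BJ)/def2-SVP in the gas phase, in electronic energy, above the complex of the two partners.

That is one correct number for this saddle point, and others stand beside it. Level after level on the same structures (the saddle point and the minima on both sides, from B3LYP-D3(BJ)/def2-SVP), the barrier in electronic energy above the complex of the two partners in the gas phase reads 36.0 kcal/mol at B3LYP-D3(BJ)/def2-SVP, 37.2 kcal/mol at M06-2X/6-311+G(d,p), 30.5 kcal/mol at PBE0-D3(BJ)/def2-SVP, 34.5 kcal/mol at ωB97X-D/def2-SVP and 37.2 kcal/mol at ωB97M-V/def2-TZVP. Each of these values can also be read as a shift from the method that supplied the geometries. First, set against B3LYP-D3(BJ)/def2-SVP, M06-2X/6-311+G(d,p)//B3LYP-D3(BJ)/def2-SVP raises the barrier, counted from the complex of the two partners, by 1.2 kcal/mol; both barriers are in electronic energy in the gas phase. Next, set against B3LYP-D3(BJ)/def2-SVP, PBE0-D3(BJ)/def2-SVP//B3LYP-D3(BJ)/def2-SVP lowers the barrier, counted from the complex of the two partners, by 5.5 kcal/mol; both barriers are in electronic energy in the gas phase. Then, set against B3LYP-D3(BJ)/def2-SVP, ωB97X-D/def2-SVP//B3LYP-D3(BJ)/def2-SVP lowers the barrier, counted from the complex of the two partners, by 1.5 kcal/mol; both barriers are in electronic energy in the gas phase.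

The solvent comes last, with two continuum models for each of two solvents. For the first solvent, at B3LYP-D3(BJ)/def2-SVP, in electronic energy, a conductor-like polarizable continuum model of toluene in place of the gas phase lowers the barrier, counted from the complex of the two partners, by 1.1 kcal/mol. With the second model of that solvent, at B3LYP-D3(BJ)/def2-SVP, in electronic energy, the SMD (solvation model based on density) continuum model of toluene in place of the gas phase lowers the barrier, counted from the complex of the two partners, by 1.3 kcal/mol. For the other solvent, at B3LYP-D3(BJ)/def2-SVP, in electronic energy, a conductor-like polarizable continuum model of acetonitrile in place of the gas phase lowers the barrier, counted from the complex of the two partners, by 2.0 kcal/mol. Its second model completes the set: at B3LYP-D3(BJ)/def2-SVP, in electronic energy, the SMD (solvation model based on density) continuum model of acetonitrile in place of the gas phase lowers the barrier, counted from the complex of the two partners, by 2.6 kcal/mol.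

Where does the step lead, once C2-B4 and C9-H4 are in place? The step has a reaction energy of -49.9 kcal/mol at B3LYP-D3(BJ)/def2-SVP in the gas phase, in electronic energy, between the minima at the two ends of the path. The path closes with a reaction energy of -48.1 kcal/mol at ωB97M-V/def2-TZVP//B3LYP-D3(BJ)/def2-SVP in the gas phase, in electronic energy, between the minima at the two ends of the path.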